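The step reads `C1C[N+:1]([O-:8])=[CH:9]C1.C[C:2](C(F)(F)F)=[CH2:6]>>C[C@:2]1(C(F)(F)F)[C@H:9]2CCC[N:1]2[O:8][CH2:6]1`. C2 of the alkene carries a methyl and a trifluoromethyl group, and C6 is a bare methylene end. In the cyclic partner, N1 has a formal positive charge and bears O8, which has a formal negative charge. C9 is a ring carbon with one hydrogen, doubly bonded to N1. The step drawn here, read from left to right, is a 1,3-dipolar cycloaddition of a nitrone to an alkene. Two bonds form, C9-C2 and O8-C6, and they close a new ring of five atoms fused to the ring of the nitrone. C9-N1 drops to a single bond, and so does C2-C6.

The forecaster reasoned that the trifluoromethyl group would draw density from the alkene and lower its empty orbital. That pull should let the nitrone react somewhat more readily than with a plain alkene. Building a quaternary centre at C2 should bring a cost into the transition state. The forecaster reasoned that turning two pi bonds into two sigma bonds and forming a new ring should release much energy. The quaternary centre and the ring fusion should take back part of it.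

How high is the saddle point? Here the level is ωB97M-V/def2-TZVP//B3LYP-D3(BJ)/def2-SVP in the gas phase, energies are told in electronic energy and a barrier is measured from the separated molecules, save where something else is named. The calculation gives a barrier that comes to 10.9 kcal/mol above the separated molecules, in electronic energy at ωB97M-V/def2-TZVP//B3LYP-D3(BJ)/def2-SVP in the gas phase. On the height of the saddle point, the blind forecast of 15.0 kcal/mol for the barrier in electronic energy above the separated molecules at ωB97M-V/def2-TZVP//B3LYP-D3(BJ)/def2-SVP in the gas phase came out 4.1 kcal/mol too high.

Counting can also begin at the complex of the two partners, the minimum at the reactant end of the path. From that starting point the saddle point stands at a barrier that comes to 17.6 kcal/mol above the complex of the two partners, in electronic energy at ωB97M-V/def2-TZVP//B3LYP-D3(BJ)/def2-SVP in the gas phase.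

The structures can stay in place while the method of the energy changes. Keeping the structures of the saddle point and of the minima on both sides as B3LYP-D3(BJ)/def2-SVP gave them, the barrier in electronic energy above the separated molecules in the gas phase is 5.2 kcal/mol at B3LYP-D3(BJ)/def2-SVP, 12.4 kcal/mol at B3LYP-D3(BJ)/def2-TZVP, 13.9 kcal/mol at ωB97X-D/def2-TZVP and 10.9 kcal/mol at ωB97M-V/def2-TZVP. Measured against the geometry's own level, from B3LYP-D3(BJ)/def2-SVP to B3LYP-D3(BJ)/def2-TZVP//B3LYP-D3(BJ)/def2-SVP the barrier, counted from the separated molecules, rises by 7.2 kcal/mol; both barriers are in electronic energy in the gas phase. From B3LYP-D3(BJ)/def2-SVP to ωB97X-D/def2-TZVP//B3LYP-D3(BJ)/def2-SVP the barrier, counted from the separated molecules, rises by 8.7 kcal/mol; both barriers are in electronic energy in the gas phase.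

What remains is where the step leads. For the overall energy change, the blind forecast of -26.0 kcal/mol for the reaction energy in electronic energy between the separate, relaxed molecules of the two sides at ωB97M-V/def2-TZVP//B3LYP-D3(BJ)/def2-SVP in the gas phase came out 5.2 kcal/mol too high. The step has a reaction energy of -31.2 kcal/mol between the separate, relaxed molecules of the two sides, in electronic energy at ωB97M-V/def2-TZVP//B3LYP-D3(BJ)/def2-SVP in the gas phase. The path has a reaction energy of -23.6 kcal/mol between the minima at the two ends of the path, in electronic energy at ωB97M-V/def2-TZVP//B3LYP-D3(BJ)/def2-SVP in the gas phase. A third figure is a reaction energy of -16.6 kcal/mol between the minima at the two ends of the path, in electronic energy at B3LYP-D3(BJ)/def2-SVP in the gas phase.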